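`O=C(C(F)(F)F)/[CH:1]=[S+:7]/[O-:4].CCOC(=O)C[C:3]#[CH:6]`

We have two bonds to make on this board, C1-C6 and O4-C3, in the reaction `O=C(C(F)(F)F)/[CH:1]=[S+:7]/[O-:4].CCOC(=O)C[C:3]#[CH:6]>>CCOC(=O)C[C:3]1=[CH:6][C@H:1](C(=O)C(F)(F)F)[S:7][O:4]1`. C1 carries the carbonyl group with the trifluoromethyl end and is double-bonded to S7. S7 bears the formal plus charge and O4, attached to it, the formal minus charge. C3 and C6 are the two alkyne carbons, and C3 carries the methylene that leads to the ester group. As drawn, C1-S7 drops to a single bond, and C6-C3 goes from a triple bond to the double bond of the new ring. C1, S7, O4, C3 and C6 make up the five-membered ring of the product, and the formal charges are gone. How high is the saddle point between these two ends? And once we have a number, what kind of number is it?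

As drawn, from left to right, this step is a 1,3-dipolar cycloaddition of a sulfine (a thiocarbonyl oxide) to an alkyne. This sulfine has two forms, and this step starts from the one with the larger group on carbon across from the oxygen; its barrier and reaction energy count from that form alone.

We need a convention before we write any energy: unless the sentence names something else, read every energy as electronic energy at ωB97M-V/def2-TZVP on geometries from B3LYP-D3(BJ)/def2-SVP in the gas phase and every barrier as measured from the separated molecules. On that footing, the calculation gives a 19.5 kcal/mol barrier in electronic energy above the separated molecules at ωB97M-V/def2-TZVP//B3LYP-D3(BJ)/def2-SVP in the gas phase. Now we stay on this one saddle point and change only the kind of energy, one term at a time. What do the zero-point vibrations do? We write down a 20.4 kcal/mol barrier in electronic energy with zero-point energy above the separated molecules at ωB97M-V/def2-TZVP//B3LYP-D3(BJ)/def2-SVP in the gas phase. Thermal terms come next. The enthalpy of activation is the difference in enthalpy between the saddle point and the reactants at a given temperature. For our step, the computed value is a 19.9 kcal/mol barrier in enthalpy above the separated molecules at ωB97M-V/def2-TZVP//B3LYP-D3(BJ)/def2-SVP in the gas phase. Then we turn to free energy, with every vibration treated as harmonic, and the saddle point stands at a 34.0 kcal/mol barrier in free energy (harmonic, 1 atm) above the separated molecules at ωB97M-V/def2-TZVP//B3LYP-D3(BJ)/def2-SVP in the gas phase. We switch the treatment of the low modes and arrive at a 35.0 kcal/mol barrier in free energy (low modes after Grimme, 1 atm) above the separated molecules at ωB97M-V/def2-TZVP//B3LYP-D3(BJ)/def2-SVP in the gas phase. The remaining choice on the board is the standard state, and we take each treatment in turn. The harmonic line becomes a 32.2 kcal/mol barrier in free energy (harmonic, 1 M) above the separated molecules at ωB97M-V/def2-TZVP//B3LYP-D3(BJ)/def2-SVP in the gas phase. The Grimme line becomes a 33.1 kcal/mol barrier in free energy (low modes after Grimme, 1 M) above the separated molecules at ωB97M-V/def2-TZVP//B3LYP-D3(BJ)/def2-SVP in the gas phase.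

Where does the step lead? It ends at a -47.5 kcal/mol reaction energy in electronic energy between the minima at the two ends of the path at ωB97M-V/def2-TZVP//B3LYP-D3(BJ)/def2-SVP in the gas phase. We also have a -53.8 kcal/mol reaction energy in electronic energy between the minima at the two ends of the path at B3LYP-D3(BJ)/def2-SVP in the gas phase.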